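Let us start with what is drawn. The first molecule, `C=CC[N+:1](=[CH2:7])[O-:8]`, carries an allyl group on N1, and N1 sits between an unsubstituted methylene, C7, and a formally negative O8. The second molecule, `[CH2:3]=[C:6](C)C=O`, has a bare methylene end, C3, joined to C6, which bears a methyl group and an aldehyde group. In the product `C=CC[N:1]1[CH2:7][CH2:3][C@:6](C)(C=O)[O:8]1` the C7-C3 bond forms and the O8-C6 bond forms. That gives a five-membered ring in which methyl and aldehyde share the carbon next to the ring oxygen.

What would one say about the height of the climb from the structures alone? The forecaster reasoned that the aldehyde group pulls density out of the alkene and that this should help the attack by the methylene carbon. It also expected a cost from the s-cis form of the enal and from the methyl group at the carbon that takes the oxygen. For the reaction energy the forecaster argued that two pi bonds would be traded for two sigma bonds, and it expected the lost conjugation of aldehyde and alkene to offset this only in part.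

Now we need a convention: unless something else is named, an energy here is an electronic energy at ωB97M-V/def2-TZVP on geometries from B3LYP-D3(BJ)/def2-SVP in the gas phase, and a barrier is counted from the separated molecules. With the five reacting atoms arranged in a ring, endo and s-cis, the saddle point shows a barrier of 7.5 kcal/mol in electronic energy above the separated molecules at ωB97M-V/def2-TZVP//B3LYP-D3(BJ)/def2-SVP in the gas phase. On the height of that climb, the blind forecast of 14.5 kcal/mol for the barrier in electronic energy above the separated molecules at ωB97M-V/def2-TZVP//B3LYP-D3(BJ)/def2-SVP in the gas phase came out 7.0 kcal/mol too high. The product side closes with a reaction energy in electronic energy between the separate, relaxed molecules of the two sides at ωB97M-V/def2-TZVP//B3LYP-D3(BJ)/def2-SVP in the gas phase that comes to -33.7 kcal/mol. The blind forecast of -28.0 kcal/mol for the reaction energy in electronic energy between the separate, relaxed molecules of the two sides at ωB97M-V/def2-TZVP//B3LYP-D3(BJ)/def2-SVP in the gas phase came out 5.7 kcal/mol too high.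

That was one number for the barrier, and we can write others for the same saddle point. Zero-point energy is the vibrational energy that a molecule keeps even in its lowest state. In the calculation, going from electronic energy to electronic energy with zero-point energy at B3LYP-D3(BJ)/def2-SVP in the gas phase raises the barrier, counted from the separated molecules, by 1.4 kcal/mol. One step on, going from electronic energy to enthalpy at B3LYP-D3(BJ)/def2-SVP in the gas phase moves the barrier, counted from the separated molecules, by 0.9 kcal/mol, which counts as about the same. The free energy is the next line on the board, where we find a barrier of 21.2 kcal/mol in free energy (harmonic, 1 atm) above the separated molecules at ωB97M-V/def2-TZVP//B3LYP-D3(BJ)/def2-SVP in the gas phase. Treating the low modes after Grimme, we write a barrier of 22.0 kcal/mol in free energy (low modes after Grimme, 1 atm) above the separated molecules at ωB97M-V/def2-TZVP//B3LYP-D3(BJ)/def2-SVP in the gas phase. Changing the standard state leaves us with a barrier of 20.1 kcal/mol in free energy (low modes after Grimme, 1 M) above the separated molecules at ωB97M-V/def2-TZVP//B3LYP-D3(BJ)/def2-SVP in the gas phase.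

The remaining question is where we start counting. The two partners form a complex on the way, and from there the computed climb is a barrier of 12.4 kcal/mol in electronic energy above the complex of the two partners at ωB97M-V/def2-TZVP//B3LYP-D3(BJ)/def2-SVP in the gas phase. For the free energy with that same starting point we note a barrier of 13.4 kcal/mol in free energy (low modes after Grimme, 1 atm) above the complex of the two partners at ωB97M-V/def2-TZVP//B3LYP-D3(BJ)/def2-SVP in the gas phase.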